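Look at the reactant with me, `C[O:7][C:1](=[O:5])/[C:3](N)=[N:6]/O`, and read off what sits where. C1 is the carbon of an ester group: it carries O5 as its double-bonded oxygen and O7, which in turn holds a methyl group. Next to C1 stands C3, which bears an amino group and is double-bonded to N6, and N6 carries a hydroxyl group. Now look at the product, `C[O:7][N:6](O)[C:3](N)=[C:1]=[O:5]`. What has moved? The methoxy group. C1-O7 breaks and O7-N6 forms. C3-N6 drops to a single bond, and C1-C3 rises to a double bond, so C1 ends up doubly bonded to both C3 and O5. Which atoms have to come close for that? O7, C1, C3 and N6, and at the saddle point these reacting atoms form a ring of four atoms.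

The saddle point and the minima on both sides of it were optimised at B3LYP-D3(BJ)/def2-SVP; every other level is a single point on those geometries. You need a convention before any energy appears: unless something else is named, an energy here is an electronic energy at B3LYP-D3(BJ)/def2-SVP in the gas phase, and a barrier is counted from the minimum at the reactant end of the path.

How high is the climb at the geometry's own level, and what do the other levels make of it? For this methoxy shift, on the geometries optimised at B3LYP-D3(BJ)/def2-SVP, the saddle point's and those of the minima on both sides, the barrier in electronic energy above the minimum at the reactant end of the path in the gas phase comes to 88.3 kcal/mol at B3LYP-D3(BJ)/def2-SVP, 88.0 kcal/mol at B3LYP/def2-SVP, 95.3 kcal/mol at M06-2X/def2-TZVP and 90.8 kcal/mol at ωB97M-V/def2-TZVP.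

And what separates the two ends of the path? At the geometry's own level the calculation finds a reaction energy of 74.4 kcal/mol in electronic energy between the minima at the two ends of the path at B3LYP-D3(BJ)/def2-SVP in the gas phase. Leaving the dispersion term out yields a reaction energy of 73.6 kcal/mol in electronic energy between the minima at the two ends of the path at B3LYP/def2-SVP//B3LYP-D3(BJ)/def2-SVP in the gas phase. Next you have a reaction energy of 72.7 kcal/mol in electronic energy between the minima at the two ends of the path at M06-2X/def2-TZVP//B3LYP-D3(BJ)/def2-SVP in the gas phase. Then comes a reaction energy of 71.7 kcal/mol in electronic energy between the minima at the two ends of the path at ωB97M-V/def2-TZVP//B3LYP-D3(BJ)/def2-SVP in the gas phase.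

Now the shifts of the barrier against the geometry's own level, in the same order. What does the dispersion term do? Here, at B3LYP-D3(BJ)/def2-SVP, in electronic energy, the D3(BJ) dispersion term moves the barrier, counted from the minimum at the reactant end of the path, by 0.3 kcal/mol, which counts as about the same. Turn to the next level in line: going from B3LYP-D3(BJ)/def2-SVP to M06-2X/def2-TZVP//B3LYP-D3(BJ)/def2-SVP, in electronic energy in the gas phase, raises the barrier, counted from the minimum at the reactant end of the path, by 7.0 kcal/mol. One level remains, and going from B3LYP-D3(BJ)/def2-SVP to ωB97M-V/def2-TZVP//B3LYP-D3(BJ)/def2-SVP, in electronic energy in the gas phase, raises the barrier, counted from the minimum at the reactant end of the path, by 2.4 kcal/mol.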